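Study notes, one step, for when I come back to this. Start with the nitrogen partner, `Cn1cc[n:2]c1`. Its ring has five atoms, two of them nitrogen and three of them carbon. One ring nitrogen carries a methyl group. The other, N2, carries no substituent and is bonded to two ring carbons. Now the carbon partner, `CC[C@H:8](C)[Cl:5]`. C8 carries Cl5, a hydrogen, a methyl group and an ethyl group. Written as one line, the whole thing is `Cn1cc[n:2]c1.CC[C@H:8](C)[Cl:5]>>CC[C@@H:8](C)[n+:2]1ccn(C)c1.[Cl-:5]`.

Reading across: N2 is bonded to C8 on the right-hand side, so the ring carries that carbon group there and N2 has a formal positive charge. Cl5 stands alone as a chloride anion with a negative charge. One bond forms, N2-C8, and one breaks, C8-Cl5. The methyl group on the other ring nitrogen keeps its bond, and so do the ethyl and methyl groups on C8.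

As drawn, from left to right, this step is a Menshutkin-type alkylation of an azine or azole at nitrogen by an alkyl halide.

What stays open is how the two bonds share the path and where along it the barrier sits. First the conventions. The level is B3LYP-D3(BJ)/ma-def2-SVP (with p functions on hydrogen) in a conductor-like polarizable continuum model of acetonitrile, the energies are given in electronic energy and a barrier is counted from the complex of the two partners, unless something else is named; the geometries were optimised in that medium too. By bond order is meant the Wiberg bond order in the IAO basis, by charge the IAO charge.

Where on the path does the transition state lie? The transition state comes at 39% of the stretch of the path in which the bonds change. How high is it? The calculation finds a barrier that comes to 17.9 kcal/mol in electronic energy above the complex of the two partners at B3LYP-D3(BJ)/ma-def2-SVP (with p functions on hydrogen) in a conductor-like polarizable continuum model of acetonitrile. Right beside it stands a barrier that comes to 24.3 kcal/mol in electronic energy above the complex of the two partners at ωB97M-V/def2-TZVP//B3LYP-D3(BJ)/ma-def2-SVP (with p functions on hydrogen) in a conductor-like polarizable continuum model of acetonitrile.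

How far have the two bonds come at the transition state? Early or late is judged here by the bond orders: on average the two forming and breaking bonds have come 40% of their way at the transition state (early under 40%, late over 60%), which makes it central; the place on the way, in per cent of the stretch, is a second measure. Which of the two has come further at that point? At the transition state, N2-C8 is less advanced than C8-Cl5. Do the two bonds change together or one after the other? Along the path C8-Cl5 changes before N2-C8. And where does each pass the middle of its change? C8-Cl5 reaches half of its change at 34% of the stretch of the path in which the bonds change, and N2-C8 reaches half of its change at 61% of that stretch.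

Now the atoms N2, C8 and Cl5: once 51% of the stretch of the path in which the bonds change lies behind, the electronic energy at B3LYP-D3(BJ)/ma-def2-SVP (with p functions on hydrogen) in a conductor-like polarizable continuum model of acetonitrile has come to 16.6 kcal/mol above the complex of the two partners; N2-C8 measures 2.23 Å (bond order 0.34), C8-Cl5 measures 2.62 Å (0.23). Then N2-C8 and C8-Cl5 once more: once 98% of that stretch lies behind, the energy has come to -9.8 kcal/mol; N2-C8 measures 1.66 Å (bond order 0.83), C8-Cl5 measures 3.13 Å (0.02).

The path goes on beyond the point at 98% of that stretch: the energy there is still 16.8 kcal/mol above the minimum at the product end of the path. The calculation gives a reaction energy of -26.6 kcal/mol in electronic energy between the minima at the two ends of the path at B3LYP-D3(BJ)/ma-def2-SVP (with p functions on hydrogen) in a conductor-like polarizable continuum model of acetonitrile. B3LYP-D3(BJ)/ma-def2-SVP puts this step's reaction energy too low: on the same geometries ωB97M-V/def2-TZVP gives -19.2 kcal/mol.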